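Exam question: what is the barrier of the step `C[CH2:5][OH:3].C/[N:8]=[CH:9]/c1ccc(Cl)cc1>>C[CH:5]=[O:3].C[NH:8][CH2:9]c1ccc(Cl)cc1`, and which numbers can be quoted for it?

On the left, C5 bears a methyl group, the oxygen O3 and the hydrogen H5, and O3 bears the hydrogen H3. In the imine, C9 bears a para-chlorophenyl ring and N8 bears a methyl group. Reading across the arrow, H5 leaves C5 for C9 and H3 leaves O3 for N8. H5-C5 and O3-H3 break, H5-C9 and H3-N8 form, C5-O3 rises to a double bond and C9-N8 drops to a single bond. The step drawn here, read from left to right, is an uncatalysed transfer of two hydrogens from an alcohol to an imine.

Taking two hydrogens from an alcohol should cost energy, and adding them across the carbon-nitrogen double bond should release energy. The forecaster reasoned that conjugation with the chlorinated ring would trim that gain. The two terms should nearly cancel, and the forecaster expected a net on the uphill side. With no metal or acid to polarize the partners, the hydrogen on C5 would have to reach C9 with only the proton transfer to N8 as assistance. The forecaster judged such cyclic double hydrogen transfers between neutral partners to be demanding. It reasoned that the basic nitrogen and the aryl ring would help only somewhat.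

What follows is electronic energy at ωB97M-V/def2-TZVP on geometries from B3LYP-D3(BJ)/def2-SVP in the gas phase, with each barrier counted from the separated molecules, wherever nothing else is named. For this saddle point the calculation finds a 30.4 kcal/mol barrier in electronic energy above the separated molecules at ωB97M-V/def2-TZVP//B3LYP-D3(BJ)/def2-SVP in the gas phase. The blind forecast of 38.0 kcal/mol for the barrier in electronic energy above the separated molecules at ωB97M-V/def2-TZVP//B3LYP-D3(BJ)/def2-SVP in the gas phase lies 7.6 kcal/mol over the calculated value.

The barrier also depends on the level that reads the energy of the same geometries. Level after level on the same structures (the saddle point and the minima on both sides, from B3LYP-D3(BJ)/def2-SVP), the barrier in electronic energy above the separated molecules in the gas phase reads 20.3 kcal/mol at B3LYP-D3(BJ)/def2-SVP, 30.5 kcal/mol at M06-2X/6-311+G(d,p), 24.4 kcal/mol at ωB97X-D/def2-SVP, 28.4 kcal/mol at ωB97X-D/def2-TZVP and 30.4 kcal/mol at ωB97M-V/def2-TZVP. Each level can be set against the level of the geometries themselves. First, in electronic energy in the gas phase, the change from B3LYP-D3(BJ)/def2-SVP to ωB97X-D/def2-SVP//B3LYP-D3(BJ)/def2-SVP raises the barrier, counted from the separated molecules, by 4.1 kcal/mol. Next, in electronic energy in the gas phase, the change from B3LYP-D3(BJ)/def2-SVP to ωB97X-D/def2-TZVP//B3LYP-D3(BJ)/def2-SVP raises the barrier, counted from the separated molecules, by 8.1 kcal/mol. Finally, in electronic energy in the gas phase, the change from B3LYP-D3(BJ)/def2-SVP to M06-2X/6-311+G(d,p)//B3LYP-D3(BJ)/def2-SVP raises the barrier, counted from the separated molecules, by 10.2 kcal/mol.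

Where the step leads is the remaining question. The step has a -1.2 kcal/mol reaction energy in electronic energy between the minima at the two ends of the path at ωB97M-V/def2-TZVP//B3LYP-D3(BJ)/def2-SVP in the gas phase. The path shows a 1.6 kcal/mol reaction energy in electronic energy between the minima at the two ends of the path at B3LYP-D3(BJ)/def2-SVP in the gas phase. The balance comes to a -2.6 kcal/mol reaction energy in electronic energy between the separate, relaxed molecules of the two sides at ωB97M-V/def2-TZVP//B3LYP-D3(BJ)/def2-SVP in the gas phase. The blind forecast of 2.0 kcal/mol for the reaction energy in electronic energy between the separate, relaxed molecules of the two sides at ωB97M-V/def2-TZVP//B3LYP-D3(BJ)/def2-SVP in the gas phase lies 4.6 kcal/mol over the calculated value.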